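`CCOC(=O)[N-:8]/[N+:3](C)=[N:6]/C.C[CH:5]=[CH2:7]>>CCOC(=O)[N:8]1[N:3](C)[N:6](C)[CH2:7][C@@H:5]1C`

`C/[N:6]=[N+:3](\C)[N-:8]C(=O)C(F)(F)F.C[CH:5]=[CH2:7]>>C[N:6]1[N:3](C)[N:8](C(=O)C(F)(F)F)[C@@H:5](C)[CH2:7]1`

Each of the two reactions drawn here, read from left to right, is a 1,3-dipolar cycloaddition of an azimine to an alkene.

The alkene is the same in both: propene, with C5 as the carbon that carries the methyl group and C7 as the terminal methylene carbon. The azimine core is the same too: a chain of three nitrogens, N8, N3 and N6, with a negative charge drawn on N8, a positive charge on N3, a double bond between N3 and N6, and a methyl group on each of N3 and N6. Two bonds form in each reaction, N6-C7 and N8-C5: the methylene end of the alkene goes onto N6, and the carbon bearing the methyl group goes onto N8. No bond breaks outright: N6-N3 drops to a single bond, and C7-C5 drops to a single bond. The one thing changed is the group on N8. The ethoxycarbonyl member has an ethoxycarbonyl group there, and the trifluoroacetyl member has a trifluoroacetyl group, each tied to N8 through its carbonyl carbon. The changed group therefore sits directly on a reacting atom, one that gains a bond. The products are neutral saturated five-membered rings running N8, N3, N6, C7, C5, each with its group on N8 and methyl groups on N3, N6 and C5.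

A barrier means, for both members, the height above the separated molecules; two barriers that lie 1.0 kcal/mol or less apart count as too close to call; one set of geometries, from B3LYP-D3(BJ)/def2-SVP, serves both levels; all barriers here are electronic energies in the gas phase.

At M06-2X/def2-TZVP one finds a barrier of 11.7 kcal/mol for the ethoxycarbonyl member and of 13.3 kcal/mol for the trifluoroacetyl member: the two lie 1.6 kcal/mol apart, and the ethoxycarbonyl member has the lower barrier.

The ethoxycarbonyl member comes to a barrier of 11.6 kcal/mol at ωB97M-V/def2-TZVP, the trifluoroacetyl member to one of 12.1 kcal/mol; at 0.5 kcal/mol apart the two are too close to call.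

Between M06-2X/def2-TZVP and ωB97M-V/def2-TZVP the two barriers move by -0.1 kcal/mol (the ethoxycarbonyl member) and -1.2 kcal/mol (the trifluoroacetyl member); taken as the trifluoroacetyl member's barrier less the ethoxycarbonyl member's, the gap is +1.6 kcal/mol at M06-2X/def2-TZVP and +0.5 kcal/mol at ωB97M-V/def2-TZVP, a move of 1.1 kcal/mol.

Taking the counted pairs of the class together, 210 pairs of 168 reactions, a barrier's move has a median size of 0.5 kcal/mol, a gap's move one of 0.2 kcal/mol, and eight of ten gaps move by no more than 0.5 kcal/mol; of the 139 pairs whose gap is called at M06-2X/def2-TZVP, the order at ωB97M-V/def2-TZVP is the same in 128, the reverse in none and too close to call in 11; this pair is one of those counted.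

Where a further pair of the class comes in, take the gap at M06-2X/def2-TZVP as the estimate of the gap at ωB97M-V/def2-TZVP, usually to within 0.5 kcal/mol; a single barrier is another matter: its median move, 0.5 kcal/mol, is at least twice the gap's, 0.2 kcal/mol; how true either level is lies outside these numbers.

This pair's gap moves by 1.1 kcal/mol, beyond the allowance of 0.5 kcal/mol; the order of the two is called at M06-2X/def2-TZVP and too close to call at ωB97M-V/def2-TZVP.

How often such an estimate holds was counted on some computed cases of the class; for further cases it may hold less often.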